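`OC[C:3]#[C:7][C@H:8]1C[NH:4]1`

Start with what you can read off the drawing. C3 carries a hydroxymethyl group and is tied by a triple bond to C7. C7 in turn is bonded to C8, and C8 is a ring carbon of a three-membered ring that also holds a methylene carbon and N4. N4 bears one hydrogen and no other group. Here is the step: `OC[C:3]#[C:7][C@H:8]1C[NH:4]1>>OC[C:3]1=[C:7]=[CH:8]C[NH:4]1`. What has to happen? C3-N4 forms and C8-N4 breaks, so the three-membered ring gives way to a five-membered ring of C3, C7, C8, the methylene carbon and N4. C7-C8 rises to a double bond, and C3-C7, drawn triple on the left, is drawn double on the right.

What would you expect from these structures alone? The forecaster reasoned that N4 would be a poor nucleophile toward an unactivated alkyne carbon, so the barrier should be a hard climb. The forecaster expected the step to end uphill in a bent ring of cumulated double bonds, so the transition state should be late. The forecaster thought the three-membered ring would be the weakest link. It reasoned that stretching C8-N4 should make C3 electrophilic enough for N4 to attack. C8-N4 should therefore change before C3-N4. The path would then run in two stages: ring opening and then ring closing.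

Now follow the path. Energies are given in electronic energy at B3LYP-D3(BJ)/def2-SVP in the gas phase, unless something else is named, and a barrier is counted from the minimum at the reactant end of the path. By bond order is meant the Wiberg bond order in the IAO basis. Keep your eye on N4 and its two partners, C3 and C8. 1% into the stretch of the path in which the bonds change, the electronic energy at B3LYP-D3(BJ)/def2-SVP in the gas phase stands at 56.8 kcal/mol above the minimum at the reactant end of the path; C3-N4 is 2.54 Å long (bond order 0.01), C8-N4 is 1.64 Å long (0.84).

Where does the transition state lie? The transition state lies at 36% of the stretch of the path in which the bonds change. On the character of that saddle point, the blind forecast that the transition state would be late does not hold: judged by how far the bond changes have come at the transition state, 49% on average (under 40% early, over 60% late), the transition state is central; the per cent of the stretch says where it lies on the way, which is another measure. And which of the two bonds has got further there? At the transition state, C8-N4 is further along than C3-N4.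

How high is that saddle point? The calculation gives a 77.1 kcal/mol barrier in electronic energy above the minimum at the reactant end of the path at ωB97M-V/def2-TZVP//B3LYP-D3(BJ)/def2-SVP in the gas phase. Along the path itself the climb comes out as a 73.4 kcal/mol barrier in electronic energy above the minimum at the reactant end of the path at B3LYP-D3(BJ)/def2-SVP in the gas phase. The blind forecast of 48.0 kcal/mol for the barrier in electronic energy above the minimum at the reactant end of the path at B3LYP-D3(BJ)/def2-SVP in the gas phase came out 25.4 kcal/mol too low.

Do the two bonds at N4 change together or one after the other? The blind forecast that C8-N4 would change before C3-N4 along the path holds: along the path C8-N4 changes before C3-N4. In figures, C8-N4 reaches half of its change at 20% of the stretch of the path in which the bonds change, and C3-N4 reaches half of its change at 62% of that stretch. And the shape of the change as a whole? The blind forecast that the path would run in two stages does not hold: along the path the bonds change in one stage.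

Look once more at C3-N4 and C8-N4. 50% into the stretch of the path in which the bonds change, the electronic energy at B3LYP-D3(BJ)/def2-SVP in the gas phase stands at 68.2 kcal/mol above the minimum at the reactant end of the path; C3-N4 is 2.02 Å long (bond order 0.54), C8-N4 is 2.19 Å long (0.11). The point at 50% of that stretch is not the path's end: its energy stands 73.6 kcal/mol above the minimum at the product end of the path. For the step as a whole, the calculation finds a -5.4 kcal/mol reaction energy in electronic energy between the minima at the two ends of the path at B3LYP-D3(BJ)/def2-SVP in the gas phase. At this level and between these minima, the blind forecast that the step would end uphill does not hold.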